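Student: How high is the barrier for losing carbon dioxide from this ring, and how much does the number depend on the level of theory?

Tutor: Start with the drawing, `CC(C)(C)[C:5]1=[CH:9][CH2:2][C:7](=O)[O:1][CH2:4]1`. The ring has six atoms: C5, C9, C2, C7, O1 and C4. C5 carries the tert-butyl group and is double-bonded to C9. C2 is a methylene group between C9 and the carbonyl carbon C7. C7 is bonded to the ring oxygen O1, and O1 is bonded to a second methylene group, C4, which is bonded to C5. So the ester group sits inside the ring, with one methylene group on each side of it. Now look at the two products, `[CH2:2]=[CH:9][C:5](=[CH2:4])C(C)(C)C` and `O=[C:7]=[O:1]`. Two bonds break: C2-C7 and C4-O1. C7 leaves with both of its oxygens, and O1-C7 rises to a double bond. In the remaining carbon chain, C2-C9 rises to a double bond, C5-C4 rises to a double bond, and C9-C5 drops to a single bond. The tert-butyl group stays on C5.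

As drawn, from left to right, this step is a retro-hetero-Diels-Alder loss of carbon dioxide from a 3,6-dihydro-2-pyranone to a diene.

The saddle point and the minima on both sides were optimised at B3LYP-D3(BJ)/def2-SVP, and each other level here is a single point on those geometries. How high is the barrier at the level of the geometry? What is the reaction energy? And what does each other level give for these two quantities?

One convention comes ahead of the energies: energies are given in electronic energy at B3LYP-D3(BJ)/def2-SVP in the gas phase, unless something else is named, and a barrier is counted from the reactant at its lowest located minimum. For the saddle point, the calculation finds a barrier of 41.2 kcal/mol in electronic energy above the reactant at its lowest located minimum at B3LYP-D3(BJ)/def2-SVP in the gas phase. The step as a whole comes with a reaction energy in electronic energy between the separate, relaxed molecules of the two sides at B3LYP-D3(BJ)/def2-SVP in the gas phase that comes to 6.0 kcal/mol.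

Take the basis set next. Those same geometries carry a barrier of 38.2 kcal/mol in electronic energy above the reactant at its lowest located minimum at B3LYP-D3(BJ)/def2-TZVP//B3LYP-D3(BJ)/def2-SVP in the gas phase. For the two sides of the reaction, the answer is a reaction energy in electronic energy between the separate, relaxed molecules of the two sides at B3LYP-D3(BJ)/def2-TZVP//B3LYP-D3(BJ)/def2-SVP in the gas phase that comes to -0.3 kcal/mol. Set against the level of the geometry, going from B3LYP-D3(BJ)/def2-SVP to B3LYP-D3(BJ)/def2-TZVP//B3LYP-D3(BJ)/def2-SVP, in electronic energy in the gas phase, lowers the barrier, counted from the reactant at its lowest located minimum, by 3.0 kcal/mol.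

What do other functionals give on that basis set? One of them gives a barrier of 44.1 kcal/mol in electronic energy above the reactant at its lowest located minimum at PBE0-D3(BJ)/def2-TZVP//B3LYP-D3(BJ)/def2-SVP in the gas phase. The two sides then stand at a reaction energy in electronic energy between the separate, relaxed molecules of the two sides at PBE0-D3(BJ)/def2-TZVP//B3LYP-D3(BJ)/def2-SVP in the gas phase that comes to 8.4 kcal/mol. As a shift, going from B3LYP-D3(BJ)/def2-SVP to PBE0-D3(BJ)/def2-TZVP//B3LYP-D3(BJ)/def2-SVP, in electronic energy in the gas phase, raises the barrier, counted from the reactant at its lowest located minimum, by 2.9 kcal/mol.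

The same saddle point now has a barrier of 48.4 kcal/mol in electronic energy above the reactant at its lowest located minimum at M06-2X/def2-TZVP//B3LYP-D3(BJ)/def2-SVP in the gas phase. For the two sides, the calculation has a reaction energy in electronic energy between the separate, relaxed molecules of the two sides at M06-2X/def2-TZVP//B3LYP-D3(BJ)/def2-SVP in the gas phase that comes to 5.1 kcal/mol. The shift completes the set: going from B3LYP-D3(BJ)/def2-SVP to M06-2X/def2-TZVP//B3LYP-D3(BJ)/def2-SVP, in electronic energy in the gas phase, raises the barrier, counted from the reactant at its lowest located minimum, by 7.3 kcal/mol.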